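`[H]/N=[CH:2]\OC(N)=O.O=[C:7]=[O:3]`

C7-C2 and O3-H2 have to be made and C2-H2 has to be broken in `[H]/N=[CH:2]\OC(N)=O.O=[C:7]=[O:3]>>[H]/N=[C:2](\OC(N)=O)[C:7](=O)[OH:3]`. And C7-O3? That bond drops to a single bond. A class means here the same pattern of bonds that form, break or change their order, between the same elements; its members are steps of two public data sets, computed anew.

Now let us go through the partners, and I ask you to keep your eye on the labels. Start with the molecule that carries H2, `[H]/N=[CH:2]\OC(N)=O`. What does its C2 bear? It has three neighbours: a nitrogen joined by a double bond, with a hydrogen of its own on that nitrogen; H2; and an oxygen in the chain. That oxygen leads on to a carbonyl carbon, which bears a doubly bonded oxygen and an amino group. You will see that H2 is the one hydrogen in this molecule that sits on carbon.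

What is the other partner? It is carbon dioxide, `O=[C:7]=[O:3]`: C7 stands in the middle, with O3 on one side and a second oxygen on the other, each joined to it by a double bond. Neither C7 nor O3 bears a hydrogen.

What has to happen between the two? C2 takes C7 as a new neighbour, and H2 passes from C2 to O3, all in the same step. At the saddle point the reacting atoms C2, C7, O3 and H2 form a ring of four atoms.

What do you find new in the product, `[H]/N=[C:2](\OC(N)=O)[C:7](=O)[OH:3]`? C2 now bears a carboxylic acid group where H2 stood: C7 holds its second oxygen by a double bond and O3 as a hydroxyl oxygen, with the former H2 on it.

The geometries come from B3LYP-D3(BJ)/def2-SVP; the barriers, electronic energies in the gas phase, count from the separated molecules. At M06-2X/def2-TZVP this step's barrier is 80.2 kcal/mol, at ωB97M-V/def2-TZVP 79.3 kcal/mol: a move by -0.9 kcal/mol. Over 89 steps of the class, computed alike, that change has a median of +0.6 kcal/mol; its middle eight tenths run from -0.9 kcal/mol to +1.2 kcal/mol: this step lies at the lower edge of that span. The barrier at M06-2X/def2-TZVP with the class's median added came within 1.5 kcal/mol of the barrier at ωB97M-V/def2-TZVP in eight of ten or more of these steps: allow for as much on a next step of the class. For this step the sum is 80.8 kcal/mol and the barrier at ωB97M-V/def2-TZVP 79.3 kcal/mol: 1.5 kcal/mol apart, within the allowance; without the median added the miss is 0.9 kcal/mol; this step is itself among the 89 steps counted.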